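`CCC(=O)[N-:7][N+:8](C)=[CH2:1].c1csc([C:2]#[CH:9])c1>>CCC(=O)[N:7]1[N:8](C)[CH2:1][CH:9]=[C:2]1c1cccs1`

`CCC(=O)[N-:7][N+:8](C)=[CH2:1].COC[C:2]#[CH:9]>>CCC(=O)[N:7]1[N:8](C)[CH2:1][CH:9]=[C:2]1COC`

One class holds both reactions shown: taken from left to right as drawn, either one is a 1,3-dipolar cycloaddition of an azomethine imine to an alkyne.

The 2-thienyl member has a 2-thienyl group on C2 of its alkyne where the methoxymethyl member has a methoxymethyl group, and that is the one change between the two. The left-hand side of each reaction holds two molecules. One is the azomethine imine, alike in both members: a propanoyl group on N7, which carries the minus charge, and N8, which carries the plus charge, a methyl group and a double bond to the methylene carbon C1. The other is a terminal alkyne, with a hydrogen on C9 and the group on C2. The right-hand side of each reaction is one molecule with a five-membered ring that holds two nitrogens. Two bonds form in both members: C1-C9 and N7-C2. The double bond C1-N8 drops to a single bond. C9-C2 is a triple bond on the left and a double bond on the right. The charges on N7 and N8 are gone. The varied group stands directly on C2, an atom whose bonds change, on both sides: on the left at the end of the triple bond, on the right on the ring carbon bonded to N7 and double-bonded to C9. In the 2-thienyl member C2 is joined to the carbon beside sulfur in the thiophene ring; in the methoxymethyl member it is joined to a methylene carbon, which carries the oxygen with its methyl group.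

What is compared throughout is the electronic reaction energy in the gas phase; lower means further towards the negative; at 1.0 kcal/mol or less apart, two reaction energies are too close to call; for both members the reaction energy is taken between the separate, relaxed molecules of the two sides, right-hand side less left-hand side; the four numbers rest on the structures optimised at B3LYP-D3(BJ)/def2-SVP.

At B3LYP-D3(BJ)/def2-SVP the reaction energy of the 2-thienyl member is -62.2 kcal/mol and that of the methoxymethyl member -67.0 kcal/mol; the methoxymethyl member's reaction energy is the lower of the two, by 4.8 kcal/mol.

The 2-thienyl member's reaction energy at ωB97M-V/def2-TZVP amounts to -61.7 kcal/mol, the methoxymethyl member's to -65.4 kcal/mol; the difference comes to 3.7 kcal/mol, and the lower value belongs to the methoxymethyl member.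

Run the methoxymethyl member's reaction forwards and the 2-thienyl member's backwards, on paper: the energy of that exchange is the methoxymethyl member's reaction energy less the 2-thienyl member's.

The shifts from B3LYP-D3(BJ)/def2-SVP to ωB97M-V/def2-TZVP are +0.5 kcal/mol (the 2-thienyl member) and +1.6 kcal/mol (the methoxymethyl member); the difference reads -4.8 kcal/mol at B3LYP-D3(BJ)/def2-SVP and -3.7 kcal/mol at ωB97M-V/def2-TZVP and so changes by 1.1 kcal/mol.

Within the class (79 counted pairs from 92 reactions), one reaction energy shifts by 1.5 kcal/mol and a pair's difference by 0.5 kcal/mol (median sizes); in eight pairs out of ten the difference changes by 1.0 kcal/mol at most; a lower member is named at B3LYP-D3(BJ)/def2-SVP in 55 pairs; at ωB97M-V/def2-TZVP that member stays lower in 55, gives way in none, and the call is too close in none; that count includes this pair.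

In the case of one more pair from this class, no correction is applied: the difference at B3LYP-D3(BJ)/def2-SVP is taken over at ωB97M-V/def2-TZVP, and eight times out of ten that misses by 1.0 kcal/mol or less; the lower member stays the lower in 55 of 55 pairs that can be ranked; for a single reaction energy the median shift is 1.5 kcal/mol, two times the difference's 0.5 kcal/mol or more; the counts compare one setting with the other and give no verdict on either level.

The rule, applied to this pair, misses by 1.1 kcal/mol, outside the 1.0 kcal/mol allowed; the methoxymethyl member stays the lower member, at B3LYP-D3(BJ)/def2-SVP and at ωB97M-V/def2-TZVP.

How often such an estimate holds was counted on some computed cases of the class; for further cases it may hold less often.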